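What could the forecaster see? Only the drawn structures, the list of changing bonds, and the question. It saw no energy and no geometry of the saddle point. I take the same seat.

The reactants are `[C-:6]#[O+:3]` and `[H]/N=[C:4](\C=C)[NH:2]O`. The product is `[H]/N=[C:4](\C=C)[C:6](=[O:3])[NH:2]O`. I read the labels. In the second reactant N2 is bonded to C4. In the product C6 sits between them. So C6-C4 forms, N2-C6 forms, and N2-C4 breaks. Three atoms, one small ring at the saddle point. I commit to that and go on.

Now the forecaster's reasoning. The forecaster pictured C6 as nucleophile toward C4 and electrophile toward N2 at once. It reasoned that N2-C4 belongs to a conjugated system with partial double-bond character, so that it would resist stretching. The forecaster thought the hydroxyl group on N2 would weaken the push of N2 onto C6. It reasoned that the vinyl and imine groups would make C4 a poor site for attack by a weak nucleophile. The forecaster argued that the new bonds in the product would be strong, but that the transition state would inherit little of that gain. From all this a high barrier was expected. The forecaster expected C6-C4 to be developed but still long at the transition state. It expected N2-C4 to be stretched but not yet cleaved, at the same length. The forecaster judged bond making and bond breaking to be roughly balanced, so it guessed a central transition state.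

Now the calculation.

The RGD1 data set gives the saddle point and the energies: electronic energies at B3LYP-D3/TZVP in the gas phase, each side as the set optimised it, each molecule on its own. Ours, on the set's geometries, are the bond orders (Wiberg, IAO basis) and the IAO charges, at B3LYP-D3(BJ)/def2-SVP. The set assigned the saddle point to this reaction with a trained classifier, and it reports no path followed from it at a DFT level.

I look at the ring. The saddle point shows lengths of 1.56 Å for C6-C4 and 1.73 Å for N2-C6 and 1.69 Å for N2-C4 at the transition state. How far has each bond come? On the carbon-carbon bond: C6-C4 has made 87% of its change in bond order. On the two bonds at nitrogen: N2-C6 has made 46% of its change in bond order, and N2-C4 has made 45% of its change in bond order. The bond orders go with these shares: the calculation gives a C6-C4 bond order of 0.81, an N2-C6 bond order of 0.59 and an N2-C4 bond order of 0.64. The carbon-oxygen bond is the fourth to check, and the calculation gives a C6-O3 bond order of 2.08. Over the ring as a whole: on average the three forming and breaking bonds stand at 60% of their change in bond order.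

Next the energies. The calculation gives a barrier of 63.8 kcal/mol above the separate reactants. For the whole step it gives a reaction energy that comes to -11.2 kcal/mol. For the way back it gives a 75.0 kcal/mol reverse barrier above the product.

Now item by item. On the height: the blind forecast of 45.0 kcal/mol for the barrier lies 18.8 kcal/mol under the calculated value. On the forming carbon-carbon bond: the blind forecast of 1.90 Å for C6-C4 at the transition state is 0.34 Å longer than the calculated value. On the breaking bond: the forecast of 1.90 Å for N2-C4 is 0.21 Å longer than the calculated value. On the position of the saddle point: the blind forecast that the transition state would be central holds: this is a central transition state.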